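As drawn in `C/[N:8]=[N+:4](\C)[N-:9]C(=O)C(F)(F)F.COC(=O)[CH:5]=[CH2:6]>>COC(=O)[C@H:5]1[N:8](C)[N:4](C)[N:9](C(=O)C(F)(F)F)[CH2:6]1`, a methyl group sits on N8, a second methyl group on N4 and a trifluoroacetyl group on N9, while on the alkene C5 bears a methoxycarbonyl group and one hydrogen and C6 is a methylene end. The step drawn here, read from left to right, is a 1,3-dipolar cycloaddition of an azimine to an alkene. The azimine is the chain of N8, N4 and N9, drawn with a double bond between N8 and N4, a formal positive charge on N4 and a formal negative charge on N9. N8 and N9 are the two ends of this chain and N4 is its middle atom. The end that bears the methyl group, N8, bonds to the alkene carbon that bears the ester: N8-C5 forms. The end that bears the trifluoroacetyl group, N9, bonds to the methylene end: N9-C6 forms. N8-N4 drops to a single bond, and C5-C6 drops to a single bond. The product is a saturated five-membered ring with the sequence C5, N8, N4, N9, C6, holding three adjacent nitrogens and two carbons, and its drawing carries no formal charges. C5 is drawn there as a stereocentre, with the hydrogen, the methoxycarbonyl group, N8 and C6 as its four substituents. At the saddle point the reacting atoms form a ring of five atoms; the transition state is exo, with methoxycarbonyl as the reference group, and s-trans. A solvent model enters by single points alone, on the geometries optimised in the gas phase; barriers are told in electronic energy, at B3LYP-D3(BJ)/def2-SVP; as its zero a barrier has the separated molecules. This step has a barrier of 3.8 kcal/mol in a conductor-like polarizable continuum model of acetonitrile and one of 2.6 kcal/mol in the SMD (solvation model based on density) continuum model of acetonitrile, and the shift is -1.2 kcal/mol. Looking at all 224 counted steps of this class, the shift of the barrier has -0.7 kcal/mol as its median and -1.2 kcal/mol to -0.3 kcal/mol as the span of eight in ten; this step is one of the counted; it lies at the lower edge of that span. If a further step of this class is in question, the barrier in the SMD model of acetonitrile is estimated as the one in the conductor-like model of acetonitrile less 0.7 kcal/mol; the margin on that is 0.5 kcal/mol, the farthest that the span runs from its median; that margin is on the change of model alone; with 0.5 kcal/mol of margin on 0.7 kcal/mol, eight cases of ten share the sign of the shift, while its size runs from -1.2 kcal/mol to -0.3 kcal/mol. On the present step 3.8 kcal/mol less 0.7 kcal/mol comes out at 3.1 kcal/mol; computed in the SMD model of acetonitrile, the barrier is 2.6 kcal/mol, so that 0.5 kcal/mol lies between the two, inside the margin; with nothing taken off the gap would be 1.2 kcal/mol. On the same geometries the more reliable ωB97M-V/def2-TZVP puts this step's gas-phase barrier 7.9 kcal/mol higher than B3LYP-D3(BJ)/def2-SVP does.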